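In `CO[C:1]1=[C:4](C)[C@:3]2(C)[CH:6]=[CH:2][C@H:7]1[C:8](=O)[O:5]2>>CO[c:1]1[cH:7][cH:2][cH:6][c:3](C)[c:4]1C.O=[C:8]=[O:5]` two bonds have to break, C7-C8 and C3-O5, and no new one has to be made between atoms not yet joined. The step drawn here, read from left to right, is a retro-Diels-Alder loss of carbon dioxide from the bicyclic adduct of a 2-pyrone and an alkyne. The adduct is a six-membered carbocycle of C1, C4, C3, C6, C2 and C7, bridged between C3 and C7 by a lactone unit with C8 as its carbonyl carbon and O5 as its ring oxygen. C3 and C7 are the bridgeheads: C3 carries a methyl group and O5, and C7 carries one hydrogen and C8. C1 carries the methoxy group and C4 a methyl group, and a double bond joins these two. A second double bond joins C6 and C2, each with one hydrogen. C8, O5 and the carbonyl oxygen leave as carbon dioxide, in which O5-C8 rises to a double bond. The carbocycle becomes a benzene ring: C7-C2, C7-C1, C6-C3 and C3-C4, single as drawn in the adduct, gain double-bond character, and C1-C4 and C2-C6, double as drawn, turn into benzene ring bonds too. A barrier is counted from the reactant at its lowest located minimum; the level is B3LYP-D3(BJ)/def2-SVP throughout, and the kind of energy is electronic; no structure was relaxed in a solvent model: each such model acts on the gas-phase geometries as they are. In the gas phase this step's barrier is 8.6 kcal/mol; in a conductor-like polarizable continuum model of acetonitrile it is 6.7 kcal/mol, and the shift is -1.9 kcal/mol. Among the steps counted for the class, 367 in all, the same change of medium shifts the barrier by -1.0 kcal/mol in the median, and by -1.8 kcal/mol to -0.2 kcal/mol in eight of ten; this step belongs to those counted and lies below that span. With a further step of the class in view, take 1.0 kcal/mol off its barrier in the gas phase to estimate the one in the conductor-like model of acetonitrile; that estimate has a margin of 0.8 kcal/mol (so far does the span reach from its median); the margin takes up the spread of the shift: how near a continuum model comes to a real solvent is another matter; the margin of this class is larger than half of its median shift (0.8 kcal/mol against 1.0 kcal/mol): in eight of ten counted steps the barrier shifts the same way, by -1.8 kcal/mol at one end and -0.2 kcal/mol at the other. Worked through for this step, 8.6 kcal/mol less 1.0 kcal/mol equals 7.6 kcal/mol; the calculation in the conductor-like model of acetonitrile gives 6.7 kcal/mol; the two lie 0.9 kcal/mol apart, outside the margin; had nothing been taken off, 1.9 kcal/mol would lie between the two.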